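I read the bonds to make and break straight off the drawing: `C/[N:2]=[N+:9](\C)[N-:4]c1ccc(Br)cc1.FC(F)(F)[C:1]#[CH:8]>>C[N:2]1[N:9](C)[N:4](c2ccc(Br)cc2)[CH:8]=[C:1]1C(F)(F)F`. Two bonds have to be made, N2-C1 and N4-C8, and nothing on the drawing is broken outright: N2-N9 drops to a single bond, C1-C8 drops from a triple to a double bond, and N9-N4 is drawn single on both sides of the arrow.

Now the partners. The left-hand one is an open chain of three nitrogens. N2 carries a methyl group and is double-bonded to N9. N9 carries the second methyl group and the formal positive charge. N4 carries the formal negative charge and the para-bromophenyl group. The right-hand partner is a terminal alkyne: C1 carries the trifluoromethyl group and C8 carries the hydrogen.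

Each end of the chain picks up one alkyne carbon. N2 goes to C1 and N4 goes to C8, while N9 in the middle gains no new neighbour. Count the neighbours at each reacting end. N2 starts with its methyl carbon and N9, and ends with three neighbours. N4 starts with its aryl carbon and N9, and also ends with three. C1 and C8 each start with two neighbours and end with three.

In the drawn product the trifluoromethyl carbon C1 is bonded to the methyl-bearing N2, and the hydrogen-bearing C8 is bonded to the aryl-bearing N4. N2, N9, N4, C8 and C1 make up a five-membered ring with C1-C8 as its one double bond. The formal charges on N9 and N4 are gone as drawn, and the ring is neutral with three nitrogens in a row. The bromine and the fluorines stand on no bond that changes.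

At the saddle point the reacting atoms form a ring of five atoms. How high is that pass?

No structure was relaxed in a solvent: each number there rests on single points at the gas-phase geometries and is set against the gas phase; energies are electronic, at B3LYP-D3(BJ)/def2-SVP, the barrier counted from the complex of the two partners; 0.5 kcal/mol or less counts as about the same. The calculation finds a barrier of 16.1 kcal/mol in the gas phase for this step. In acetonitrile the conductor-like model raises the barrier by 0.2 kcal/mol and SMD leaves it unchanged to the tenth of a kcal/mol: both count as about the same as in the gas phase. In toluene the conductor-like model raises the barrier by 0.1 kcal/mol and SMD lowers it by 0.5 kcal/mol: both count as about the same as in the gas phase. Between the two solvents in the conductor-like model the barrier differs by 0.1 kcal/mol, which counts as about the same. The charges are IAO charges. The labelled atoms are the three chain nitrogens N2, N9 and N4 and the two alkyne carbons C1 and C8: N2-C1 and N4-C8 form, N2-N9 drops to a single bond, C1-C8 drops to a double bond, and N9-N4 is drawn single on both sides. The labelled atoms bear 0.20 e less charge, whatever its sign, at the transition state than at the reactant end of the path. In every 100 steps computed alike whose labelled atoms bear over 0.10 e less charge, signs aside, at the transition state, acetonitrile in the conductor-like model lowers the barrier in 31, raises it in 34 and leaves it about the same in 35: this step belongs to the 35 with about the same barrier; in SMD acetonitrile leaves this step's barrier about the same.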